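`CC(C)C[C:2]1=[CH:6][C:7](C)(C)[S:1][CH:8]=[CH:3]1`

What sits where? C7 carries two methyl groups. It is bonded to S1 and C6. C2 carries an isobutyl group. C6, C3 and C8 carry one hydrogen each. S1 has no substituent beyond its two ring bonds. The ring has six atoms. Going round it I meet S1, C7, C6, C2, C3 and C8. Two double bonds are drawn in it, one between C2 and C6, one between C3 and C8. So C7 is the one saturated ring carbon.

Now I write the step down: `CC(C)C[C:2]1=[CH:6][C:7](C)(C)[S:1][CH:8]=[CH:3]1>>CC(C)C/[C:2]([CH:6]=[C:7](C)C)=[CH:3]/[CH:8]=[S:1]`. One bond breaks, S1-C7. The rest I read off the drawing. C7-C6 rises to a double bond. S1-C8 rises to a double bond. C2-C3 rises to a double bond. C6-C2 drops to a single bond. C3-C8 drops to a single bond. The step drawn here, read from left to right, is a six-electron ring opening of a 2H-thiopyran, in which the bond from sulfur to the saturated ring carbon breaks, to an open-chain thiocarbonyl compound with a cis middle double bond.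

What would a forecaster expect from the structures alone? The forecaster reasoned that the six electrons would shift through one cyclic transition state with no intermediate, so the path would have one stage. It reasoned that the tertiary carbon-sulfur bond would be weak and would keep the cost down. The forecaster thought that the thiocarbonyl would be a poor double bond, and it mistakenly judged that lost cyclic conjugation would work against the opening: with C7 saturated, the ring has no cyclic conjugation to lose. The forecaster concluded that the open form would lie above the ring, so the transition state should be late. The forecaster judged the barrier from these opposing effects.

I fix my terms now. Unless something else is named, barriers are counted from the minimum at the reactant end of the path and given in electronic energy, in the gas phase, at B3LYP-D3(BJ)/def2-SVP. By bond order is meant the Wiberg bond order in the IAO basis, by charge the IAO charge.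

S1-C7 is the bond I watch. 49% of the way along the stretch of the path in which the bonds change, the electronic energy at B3LYP-D3(BJ)/def2-SVP in the gas phase lies 20.3 kcal/mol above the minimum at the reactant end of the path; S1-C7 measures 2.46 Å (bond order 0.48).

Where does the transition state lie? The transition state comes at 64% of the stretch of the path in which the bonds change. The blind forecast that the transition state would be late holds: judged by how far the bond change has come at the transition state, 71% (under 40% early, over 60% late), the transition state is late; the per cent of the stretch says where it lies on the way, which is another measure.

How high is the climb there? The calculation gives a barrier of 29.2 kcal/mol above the minimum at the reactant end of the path, in electronic energy at ωB97M-V/def2-TZVP//B3LYP-D3(BJ)/def2-SVP in the gas phase. On the path itself I get a barrier of 21.2 kcal/mol above the minimum at the reactant end of the path, in electronic energy at B3LYP-D3(BJ)/def2-SVP in the gas phase. The blind forecast of 28.0 kcal/mol for the barrier in electronic energy above the minimum at the reactant end of the path at B3LYP-D3(BJ)/def2-SVP in the gas phase came out 6.8 kcal/mol too high. On the course of the path, the blind forecast that the path would run in one stage holds: the path has a single stage.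

I stay with S1-C7. 99% of the way along the stretch of the path in which the bonds change, the electronic energy at B3LYP-D3(BJ)/def2-SVP in the gas phase lies 19.1 kcal/mol above the minimum at the reactant end of the path; S1-C7 measures 2.92 Å (bond order 0.08). At 99% of that stretch the path is not yet at its end: the energy there lies 3.3 kcal/mol above the minimum at the product end of the path. The calculation finds a reaction energy of 15.8 kcal/mol between the minima at the two ends of the path, in electronic energy at B3LYP-D3(BJ)/def2-SVP in the gas phase.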